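Which bonds have to be made and which have to be broken is the first thing I look for, and the drawing holds the answer: `C=C[C:5]#[N+:3][O-:1].COC[C:4](C(F)F)=[O:9]>>C=C[C:5]1=[N:3][O:1][C@@:4](COC)(C(F)F)[O:9]1`. As drawn, from left to right, this step is a 1,3-dipolar cycloaddition of a nitrile oxide to a carbonyl group.

The first partner, `C=C[C:5]#[N+:3][O-:1]`, is the nitrile oxide: C5 is triple-bonded to N3, N3 carries a formal plus charge, and O1, bonded to N3, carries a formal minus charge. A vinyl group sits on C5. The second partner, `COC[C:4](=[O:9])C(F)F`, is a ketone whose carbonyl group is made up of C4 and O9, and C4 bears a methoxymethyl group and a difluoromethyl group. The single product, `C=C[C:5]1=[N:3][O:1][C@@:4](COC)(C(F)F)[O:9]1`, is a neutral molecule built on a ring of five atoms: C5, N3, O1, C4 and O9.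

Two bonds are new on the product side. C5-O9 is a new bond that joins the nitrile carbon to the carbonyl oxygen. O1-C4 is a new bond that joins the oxide oxygen to the carbonyl carbon. No bond is lost outright, but two are drawn with a lower count of lines: C5-N3 is triple on the reactant side and double on the product side, and O9-C4 drops to a single bond. The formal charges on N3 and O1 are gone. C4 carries two ring oxygens in the product and is a stereocentre, drawn as one configuration.

In this class two molecules become one; both reaction energies are differences between the separate, relaxed molecules of the two sides, product side less reactant side; energies, geometries and harmonic frequencies alike come from B3LYP-D3(BJ)/def2-SVP, gas phase; free energies are for ideal gases at 298.15 K, each species at 1 atm; the entropy term of a correction is minus that temperature times the change of entropy, so a loss of entropy gives it a plus sign. This step has an electronic reaction energy of -37.9 kcal/mol; in free energy it stands at -19.8 kcal/mol: a correction of +18.1 kcal/mol. The entropy term alone comes to +15.6 kcal/mol: the product is one molecule where two moved and turned freely, and that motion is now vibration; the remaining +2.5 kcal/mol of the correction comes from zero-point energy and thermal enthalpy. Across all classes, over 30,148 computed steps in which two molecules become one (none larger than 28 non-hydrogen atoms), the corrections have their median at +18.1 kcal/mol; +16.0 kcal/mol to +19.8 kcal/mol holds four in five; so the rule by the count of molecules reads, for a step of no known class: its electronic reaction energy plus 18.1 kcal/mol, with 2.1 kcal/mol as the margin. The margin is too narrow for some kinds of joining, though, whose correction is only about 15 kcal/mol. In this one class 75 steps are counted: median correction +17.4 kcal/mol, four fifths of them between +16.2 kcal/mol and +18.4 kcal/mol; this step lies inside that range. The reaction energy in free energy of a further step of this class is estimated as its electronic reaction energy plus 17.4 kcal/mol, the margin being 1.2 kcal/mol, that range's farthest reach from its median, which covers at least four in five of the counted steps; neither margin says how accurate a reaction energy is at this level: each measures the spread of the correction. For this step the estimate by the count of molecules, -19.8 kcal/mol, meets the computed value to the tenth. The class's rule yields -37.9 kcal/mol plus 17.4 kcal/mol, that is -20.5 kcal/mol, and leaves 0.7 kcal/mol to the computed -19.8 kcal/mol: inside the class's margin of 1.2 kcal/mol; on this step the rule by the count of molecules is the closer of the two.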